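`C/[C:5](=[CH:7]/[C:2](c1cccc(F)c1)=[O:4])[O:9][SiH3:3]`

How high is the barrier of the step below, how long are O4-Si3 and O9-Si3 at its transition state, and where on the path does that transition state lie?

The forecaster could see the two structures and the bonds that change, along with the level, the medium and what was asked; it could see no number of the calculation. The reaction as drawn is `C/[C:5](=[CH:7]/[C:2](c1cccc(F)c1)=[O:4])[O:9][SiH3:3]>>C[C:5](/[CH:7]=[C:2](/c1cccc(F)c1)[O:4][SiH3:3])=[O:9]`. As drawn, from left to right, this step is a 1,5-shift of a silyl group between the two oxygens of a silyl enol ether of a 1,3-dicarbonyl compound.

Reading the drawing, the reactant carries Si3 on O9. O9 stands on C5, which also bears the methyl group, and C5 is double-bonded to C7. C7 is joined to C2, which bears the meta-fluorophenyl group and the carbonyl oxygen O4. In the product Si3 stands on O4, and O9 is the carbonyl oxygen on C5. So O4-Si3 forms and O9-Si3 breaks. In the same step C5-O9 rises to a double bond, C2-C7 rises to a double bond, O4-C2 drops to a single bond and C7-C5 drops to a single bond. The three hydrogens on silicon and the aryl ring change no bond as drawn.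

From these structures the forecaster reasoned that silicon would be bound to both oxygens at once in a single transition state. It thought that silicon would readily accept a fifth ligand, so the shift should be facile. The forecaster assumed that the meta fluorine would withdraw only weakly. It thought that the aryl group would conjugate with its carbon in both reactant and product. The forecaster judged that the methyl end and the aryl end would be electronically similar. With balanced ends the transition state should sit near the middle of the path. Both silicon-oxygen distances should be stretched beyond a normal single bond and should be roughly equal. The forecaster expected O4-Si3 to be a little longer than O9-Si3, with O4 as the less basic oxygen on the aryl side. It concluded with one value for the barrier, one length for each of the two bonds and a central transition state.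

Now the calculation. The optimised saddle point has a single imaginary frequency of 261i cm-1. Take the new bond to O4. The computed path gives O4-Si3 at 1.73 Å at the product end of the path and O4-Si3 at 1.90 Å at the transition state. The forecast of 2.00 Å for O4-Si3 was 0.10 Å too long, which counts as a hit. For the bond that breaks, the calculation finds O9-Si3 at 1.73 Å at the reactant end of the path and O9-Si3 at 1.89 Å at the transition state. The forecast of 1.93 Å for O9-Si3 was 0.04 Å too long, which counts as a hit. O4-Si3 at the transition state, 1.90 Å, and O9-Si3, 1.89 Å, are about the same.

The next question is where the saddle point lies on the path. By bond order is meant the Wiberg bond order in the IAO basis, by charge the IAO charge, at B3LYP-D3(BJ)/def2-SVP. The two bonds to silicon carry a bond order of 0.47 for O4-Si3 at the transition state and a bond order of 0.48 for O9-Si3. Along the backbone the computed values are a bond order of 1.34 for C2-C7 and a bond order of 1.39 for C5-O9. The remaining two backbone bonds show a bond order of 1.37 for O4-C2 and a bond order of 1.36 for C7-C5. O4-Si3 has made 60% of its change in bond order, and O9-Si3 has made 40% of its change in bond order. On average the two forming and breaking bonds stand at 50% of their change in bond order. A further measure is a synchronicity of 0.80 at the transition state. O4-Si3 makes up 50% of the stretching of the two forming and breaking bonds in the imaginary mode, and O9-Si3 makes up 50% of the stretching of the two forming and breaking bonds in the imaginary mode. The blind forecast that the transition state would be central holds: the saddle point is central.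

The charges come next. Silicon carries 0.87 e on Si3 at the reactant end of the path and 0.85 e on Si3 at the transition state. O9 shows -0.53 e on O9 at the reactant end of the path and -0.47 e on O9 at the transition state. O4 shows -0.45 e on O4 at the reactant end of the path and -0.47 e on O4 at the transition state.

That leaves the energy. Energies are given in free energy (harmonic, 1 M) at ωB97M-V/def2-TZVP//B3LYP-D3(BJ)/def2-SVP in the gas phase, unless something else is named, and a barrier is counted from the reactant at its lowest located minimum. The step as drawn comes with a reaction energy of 0.1 kcal/mol in free energy (harmonic, 1 M) between the separate, relaxed molecules of the two sides at ωB97M-V/def2-TZVP//B3LYP-D3(BJ)/def2-SVP in the gas phase. The climb to the saddle point comes out as a 5.2 kcal/mol barrier in free energy (harmonic, 1 M) above the reactant at its lowest located minimum at ωB97M-V/def2-TZVP//B3LYP-D3(BJ)/def2-SVP in the gas phase. The blind forecast of 19.0 kcal/mol for the barrier in free energy (harmonic, 1 M) above the reactant at its lowest located minimum at ωB97M-V/def2-TZVP//B3LYP-D3(BJ)/def2-SVP in the gas phase was 13.8 kcal/mol too high.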